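`FC(F)(F)[C:2]#[N+:9][O-:4].CC[CH:7]=[S:1]>>CC[C@@H:7]1[O:4][N:9]=[C:2](C(F)(F)F)[S:1]1`

`[CH:2]#[N+:9][O-:4].CC[CH:7]=[S:1]>>CC[C@@H:7]1[O:4][N:9]=[CH:2][S:1]1`

Each of the two reactions drawn here, read from left to right, is a 1,3-dipolar cycloaddition of a nitrile oxide to a thiocarbonyl group.

The sulfur partner stays the same in both reactions: a three-carbon thioaldehyde, with an ethyl group and a hydrogen on C7 and a double bond from C7 to S1. The other partner is a nitrile oxide, a chain of three atoms, C2, N9 and O4, with a triple bond between C2 and N9, a formal plus charge on N9 and a formal minus charge on O4.

The job is the same for each pair of molecules. Two new bonds form, C2-S1 and O4-C7, so sulfur ends up on the carbon of the nitrile oxide and oxygen on the carbon of the thioaldehyde. C2-N9 drops to a double bond and S1-C7 drops to a single bond. Nothing leaves either molecule.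

The one change sits on C2. The trifluoromethyl member carries a trifluoromethyl group there, and the hydrogen member carries a plain hydrogen. C2 is itself a reacting atom, the one that takes on the new bond to S1.

Each product is a five-membered ring with no formal charges, running C7, O4, N9, C2, S1 and back to C7. C7 now holds the ethyl group, its hydrogen, O4 and S1, and it is drawn as a stereocentre of one configuration.

The zero of both barriers is the separated molecules; the barriers are told in electronic energy, in the gas phase; at 1.0 kcal/mol or less a gap counts as too close to call; the geometries come from B3LYP-D3(BJ)/def2-SVP for both levels.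

At M06-2X/def2-TZVP the barrier is 5.3 kcal/mol for the trifluoromethyl member and 6.6 kcal/mol for the hydrogen member; between the two lies a gap of 1.3 kcal/mol, the trifluoromethyl member being the lower.

At ωB97M-V/def2-TZVP, the trifluoromethyl member has a barrier of 3.7 kcal/mol and the hydrogen member one of 4.9 kcal/mol; between the two lies a gap of 1.2 kcal/mol, the trifluoromethyl member being the lower.

The barriers move by -1.6 kcal/mol for the trifluoromethyl member and by -1.7 kcal/mol for the hydrogen member between M06-2X/def2-TZVP and ωB97M-V/def2-TZVP; the hydrogen member's barrier less the trifluoromethyl member's makes a gap of +1.3 kcal/mol before the change and of +1.2 kcal/mol after, a move of 0.1 kcal/mol.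

Across 50 counted pairs of 46 reactions in this class, 2.2 kcal/mol is the median size of a barrier's move and 0.3 kcal/mol that of a gap's; eight of ten gaps move by 0.7 kcal/mol or less; the order that is called at M06-2X/def2-TZVP, in 31 pairs, stands at ωB97M-V/def2-TZVP in 31, is turned round in none and is too close to call in none; this pair is one of those counted.

If a further pair of this class is in question, the estimate of the gap at ωB97M-V/def2-TZVP is the gap at M06-2X/def2-TZVP, to within 0.7 kcal/mol in eight cases of ten; a barrier by itself moves by 2.2 kcal/mol in the median, at least twice as far as a gap (0.3 kcal/mol); the 0.7 kcal/mol comes from the spread of the gaps' moves and holds nothing of the error of either level.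

This pair's own move of the gap, 0.1 kcal/mol, lies within the 0.7 kcal/mol of eight in ten; the trifluoromethyl member has the lower barrier at M06-2X/def2-TZVP and at ωB97M-V/def2-TZVP alike: the order holds.

How often such an estimate holds was counted on some computed cases of the class; for further cases it may hold less often.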